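Let us begin with the ring of atoms in which the bonds change, and put the step on the board: `c1ccc([N+:7](=[CH2:2])[O-:6])cc1.O=C1OC[CH:9]=[CH:1]1>>O=C1OC[C@H:9]2[CH2:2][N:7](c3ccccc3)[O:6][C@@H:1]12`. At the saddle point the reacting atoms form a ring of five: C2, N7, O6, C1 and C9. Its shape is exo. As drawn, from left to right, this step is a 1,3-dipolar cycloaddition of a nitrone to an alkene.

Now we read the two sides. On the left, N7 carries the phenyl ring, O6 and the methylene carbon C2. In the other partner, C1 stands next to the carbonyl carbon of its ring, and C9 stands next to the ring's methylene carbon. Two bonds form, C2-C9 and O6-C1. C2-N7 drops to a single bond, and C9-C1 drops to a single bond.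

How high is the climb to this saddle point? How far does that number differ from level to level, with the geometries held as they are? And what becomes of the reaction energy?

The saddle point and the minima on both sides come from an optimisation at B3LYP-D3(BJ)/def2-SVP, and every other level we use is a single point on those geometries. The level here is B3LYP-D3(BJ)/def2-SVP in the gas phase and the kind of energy electronic energy, save where another is named; a barrier is measured from the separated molecules. For our step the calculation gives a 3.3 kcal/mol barrier at B3LYP-D3(BJ)/def2-SVP in the gas phase, in electronic energy, above the separated molecules. Across the whole step we have a reaction energy of -31.8 kcal/mol at B3LYP-D3(BJ)/def2-SVP in the gas phase, in electronic energy, between the separate, relaxed molecules of the two sides.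

We take the other levels one name after another, and the neighbouring name on the board comes next. Here we find a 10.8 kcal/mol barrier at B3LYP/6-31G(d)//B3LYP-D3(BJ)/def2-SVP in the gas phase, in electronic energy, above the separated molecules. The step as a whole comes to a reaction energy of -23.4 kcal/mol at B3LYP/6-31G(d)//B3LYP-D3(BJ)/def2-SVP in the gas phase, in electronic energy, between the separate, relaxed molecules of the two sides. From B3LYP-D3(BJ)/def2-SVP to B3LYP/6-31G(d)//B3LYP-D3(BJ)/def2-SVP the barrier, counted from the separated molecules, rises by 7.5 kcal/mol; both barriers are in electronic energy in the gas phase.

The next level shares its basis set with the level of the geometries. There the calculation has a 1.8 kcal/mol barrier at PBE0-D3(BJ)/def2-SVP//B3LYP-D3(BJ)/def2-SVP in the gas phase, in electronic energy, above the separated molecules. We also have a second starting point here, with a 13.6 kcal/mol barrier at PBE0-D3(BJ)/def2-SVP//B3LYP-D3(BJ)/def2-SVP in the gas phase, in electronic energy, above the complex of the two partners. One caution: in a basis of this size each partner borrows the other's basis functions once the two are close, which lowers the complex and the transition state by a few kcal/mol against the separated molecules (basis-set superposition). Across the step we write down a reaction energy of -38.9 kcal/mol at PBE0-D3(BJ)/def2-SVP//B3LYP-D3(BJ)/def2-SVP in the gas phase, in electronic energy, between the separate, relaxed molecules of the two sides. From B3LYP-D3(BJ)/def2-SVP to PBE0-D3(BJ)/def2-SVP//B3LYP-D3(BJ)/def2-SVP the barrier, counted from the separated molecules, falls by 1.5 kcal/mol; both barriers are in electronic energy in the gas phase.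

Three levels remain. For the first of them our entry is a 9.9 kcal/mol barrier at ωB97M-V/def2-TZVP//B3LYP-D3(BJ)/def2-SVP in the gas phase, in electronic energy, above the separated molecules. Beside it goes a reaction energy of -33.6 kcal/mol at ωB97M-V/def2-TZVP//B3LYP-D3(BJ)/def2-SVP in the gas phase, in electronic energy, between the separate, relaxed molecules of the two sides. From B3LYP-D3(BJ)/def2-SVP to ωB97M-V/def2-TZVP//B3LYP-D3(BJ)/def2-SVP the barrier, counted from the separated molecules, rises by 6.6 kcal/mol; both barriers are in electronic energy in the gas phase.

The last two levels share one functional name and differ in basis set. We take the first of the pair and note a 9.6 kcal/mol barrier at ωB97X-D/6-311+G(d,p)//B3LYP-D3(BJ)/def2-SVP in the gas phase, in electronic energy, above the separated molecules. With it stands a reaction energy of -32.4 kcal/mol at ωB97X-D/6-311+G(d,p)//B3LYP-D3(BJ)/def2-SVP in the gas phase, in electronic energy, between the separate, relaxed molecules of the two sides. From B3LYP-D3(BJ)/def2-SVP to ωB97X-D/6-311+G(d,p)//B3LYP-D3(BJ)/def2-SVP the barrier, counted from the separated molecules, rises by 6.3 kcal/mol; both barriers are in electronic energy in the gas phase.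

The other member of the pair brings an 11.5 kcal/mol barrier at ωB97X-D/def2-TZVP//B3LYP-D3(BJ)/def2-SVP in the gas phase, in electronic energy, above the separated molecules. For the whole step it brings a reaction energy of -30.8 kcal/mol at ωB97X-D/def2-TZVP//B3LYP-D3(BJ)/def2-SVP in the gas phase, in electronic energy, between the separate, relaxed molecules of the two sides. From B3LYP-D3(BJ)/def2-SVP to ωB97X-D/def2-TZVP//B3LYP-D3(BJ)/def2-SVP the barrier, counted from the separated molecules, rises by 8.2 kcal/mol; both barriers are in electronic energy in the gas phase.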